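Note to self: keep the two ring carbonyls apart. Reading the drawing for what sits on and next to the reacting atoms: `COC(=O)[C:9]1=[C:8](c2ccc(C#N)cc2)[N:1](C)[C:3](=[O:7])[C:10]1=[O:4]>>COC(=O)[C:9](/[C:8](c1ccc(C#N)cc1)=[N:1]/C)=[C:10]=[O:4].[C-:3]#[O+:7]`. As drawn, from left to right, this step is a loss of carbon monoxide from a pyrrole-2,3-dione to an imidoylketene. The reactant is a five-membered ring of N1, C3, C10, C9 and C8. N1 carries a methyl group and is bonded to C8 and to C3. C3 is a carbonyl carbon, double-bonded to O7, so N1-C3 is the amide link of the ring. C10 is the neighbouring carbonyl carbon, double-bonded to O4, and C3-C10 joins the two carbonyl carbons directly. C9 carries the methyl ester group, and C8 carries a phenyl ring with a cyano group para to C8; C9 and C8 are joined by the carbon-carbon double bond of the ring. The right side of the arrow has two molecules. One is carbon monoxide, made of C3 and O7. The other is an open chain running N1, C8, C9, C10. Two bonds break, N1-C3 and C3-C10, and none forms. C3 leaves both of its ring partners, and C3-O7 rises to a triple bond. In the open chain, N1-C8 rises to a double bond, C9-C8 drops to a single bond, and C10-C9 rises to a double bond. C10 is the ketene carbon, double-bonded to C9 and to O4. As its zero a barrier has the reactant at its lowest located minimum; a solvent model enters by single points alone, on the geometries optimised in the gas phase; the level is B3LYP-D3(BJ)/def2-SVP throughout, and the kind of energy is electronic. From the gas phase to a conductor-like polarizable continuum model of toluene this step's barrier goes from 44.8 kcal/mol to 47.7 kcal/mol; the shift with the change of medium is +2.9 kcal/mol. In the class as counted, 245 steps, this change of medium moves the barrier by +2.8 kcal/mol in the median; +2.1 kcal/mol to +3.2 kcal/mol covers eight of ten steps; this step, itself counted, lies within that span. As for a further step of this class, add 2.8 kcal/mol to its barrier in the gas phase to estimate the one in the conductor-like model of toluene, plus or minus 0.7 kcal/mol, the span's greatest distance from the median; the margin is on the shift alone, not on how true the continuum model is. Taking this step as the case, 44.8 kcal/mol plus 2.8 kcal/mol is 47.6 kcal/mol; computed in the conductor-like model of toluene, the barrier is 47.7 kcal/mol, and that leaves 0.1 kcal/mol, inside the margin; without the 2.8 kcal/mol of the rule the gap is 2.9 kcal/mol.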